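I begin with what the forecaster had. It could see the structures, the bond that changes, the level and the medium. It could see no number from the calculation. Here is the step as drawn: `c1c[c:2]([cH:8][c:5](c1)OC)CC(=O)Nc1cc(-c2nc3ccccc3o2)ccc1.[CH3:3]>>c1ccc(-c2oc3ccccc3n2)cc1NC(=O)C[C:2]1C=CC=[C:5]([C@@H:8]1[CH3:3])OC`. The drawing shows an attack of a small carbon radical at a ring carbon of a six-membered aromatic ring.

I read the labels. C3 is the methyl carbon. C8 carries a hydrogen and sits between C2 and C5. C5 bears the methoxy group. C2 bears the side chain with the amide group. One bond forms, C8-C3, and nothing breaks. In the drawn product, C2-C8 turns into a single bond, and so does C5-C8. The product is drawn with the unpaired electron on C2.

Now I retell the forecaster's reasoning. The forecaster reasoned that the new sigma bond should offset the partial loss of the ring's aromatic character. The forecaster argued that attack at C8 would put the unpaired spin mainly on C2, C5 and the carbon para to C8. It reasoned that both substituents would then sit on spin-bearing positions. It thought the methoxy group could donate lone-pair density into the delocalized radical. It judged that the alkyl group would add a small stabilization. Against plain benzene, that should lower the barrier slightly. It assumed the methyl radical to be only weakly polar, so the electronic effect should be small. The forecaster expected the two neighbours of C8 to cost something. It reasoned that a small radical should pay only a slight penalty there. The forecaster thought the remote amide portion would play little direct role. It reasoned that a barrier counted as electronic energy would carry no zero-point rise. It expected dispersion attraction between radical and ring to lower the barrier slightly. The forecaster then guessed a value for the barrier. It expected an early transition state. The forecaster reasoned that the forming bond should then stay long, and it guessed a value for C8-C3.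

Now I turn to the calculation. For the energies, barriers count from the isolated molecules, in gas-phase electronic energy. Behind both geometries and energies stands the neural network potential OrbMol v2.

I take the height first. The step faces an 8.4 kcal/mol barrier. The blind guess of 8.0 kcal/mol for the barrier turned out 0.4 kcal/mol too low. Next comes a reaction energy that comes to -16.1 kcal/mol between the isolated, relaxed molecules of both sides. A single starting conformer stands behind the barrier.

I look at the two ring bonds around C8. The computation finds C2-C8 measuring 1.40 Å at the reactant end beside C5-C8 at 1.39 Å in the path's first minimum. Then I see C2-C8 at 1.42 Å at the saddle point and C5-C8 at 1.41 Å in the transition structure. The third picture holds C2-C8 at 1.51 Å at the path's end and C5-C8 at 1.50 Å at the end of the path.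

The new bond remains. The optimised structures give C8-C3 measuring 1.55 Å at the path's end. Beside it stands C8-C3 at 2.18 Å in the transition structure. The forecast of 2.30 Å for C8-C3 was 0.12 Å too long. The potential was built to copy ωB97M-V with def2-TZVPD. To match DFT on like steps, the energy of the separated reactants was raised by four tenths of a kcal/mol.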